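`CCOC(=O)[C:5]1=[CH:3][CH2:9][S:7](=O)(=O)[CH2:2][CH:4]=[CH:1]1`

Groups on the reacting atoms, as drawn. S7 carries two oxygens and stands between two methylene carbons, C9 and C2. The ethyl ester group sits on C5, which bears no hydrogen; its ring neighbours C1 and C3 bear one hydrogen each, and C4 bears one as well. The reaction as drawn: `CCOC(=O)[C:5]1=[CH:3][CH2:9][S:7](=O)(=O)[CH2:2][CH:4]=[CH:1]1>>CCOC(=O)/[C:5]([CH:3]=[CH2:9])=[CH:1]/[CH:4]=[CH2:2].O=[S:7]=O`. As drawn, from left to right, this step is a cheletropic loss of sulfur dioxide from a 2,7-dihydrothiepine 1,1-dioxide to a hexa-1,3,5-triene whose middle double bond is cis along the chain.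

Reactant for my notes: `CCOC(=O)[C:5]1=[CH:3][CH2:9][S:7](=O)(=O)[CH2:2][CH:4]=[CH:1]1`, a seven-membered ring, going round S7, C2, C4, C1, C5, C3, C9 and back to S7. Its two double bonds are drawn at C1-C4 and C3-C5, with the single bond C1-C5 between them. Both bonds to sulfur go: C9-S7 breaks and C2-S7 breaks, in the same step. C3-C5 drops to a single bond, and C1-C4 drops to a single bond. C9-C3 rises to a double bond, C5-C1 rises to a double bond, and C4-C2 rises to a double bond. The ring is gone in `[CH2:2]=[CH:4]/[CH:1]=[C:5](\[CH:3]=[CH2:9])C(=O)OCC`: C9 and C2 are terminal methylene ends of an open chain. S7 leaves with both oxygens as `O=S=O`.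

One level throughout, B3LYP-D3(BJ)/def2-SVP, gas phase, geometries and harmonic frequencies included; in this class one molecule passes through the saddle point; each barrier is taken from the reactant at its lowest located minimum. No vibration is ever at rest; what all of them keep at absolute zero is the zero-point energy, and its change enters the barrier. With zero-point energy the barrier of this step reads 17.6 kcal/mol, in electronic energy 20.5 kcal/mol: they differ by the correction, -2.9 kcal/mol. Over 109 counted steps of the class: a median correction of -2.7 kcal/mol, -3.0 kcal/mol to -2.5 kcal/mol for four in five; this step's correction lies inside that range. An estimate for a further step of the class: its electronic barrier with 2.7 kcal/mol taken off, give or take 0.3 kcal/mol; at least four counted steps in five bear that out. Checked on this step itself: 17.8 kcal/mol from the rule, 17.6 kcal/mol from the calculation, a distance of 0.2 kcal/mol, inside the margin. With the geometries unchanged, a better level, ωB97M-V/def2-TZVP, gives this step an electronic barrier of 37.5 kcal/mol.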